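How far has the new carbon-carbon bond come at the saddle point of this step, and what does reaching that point cost?

The step as drawn: `N#CC[C:6](CC#N)=[N+:2]([O-])[O-].COC(OC)[CH:1]=[O:7]>>COC(OC)[C@H:1]([C:6](CC#N)(CC#N)[N+:2](=O)[O-])[O-:7]`.

As drawn, from left to right, this step is an addition of a nitronate to an aldehyde, the carbon-carbon step of the Henry reaction.

Partner A is `N#CC[C:6](CC#N)=[N+:2]([O-])[O-]`, which bears N2 and C6, and partner B is `COC([CH:1]=[O:7])OC`, which bears C1 and O7.

Reading the drawing: C6 carries two arms, each a methylene with a cyano group on it, and it is double-bonded to N2. N2 has a formal positive charge and holds two oxygens with a formal negative charge each. That makes partner A an anion as drawn. Partner B is neutral: C1 is the aldehyde carbon, with its hydrogen, O7 double-bonded to it, and a neighbouring carbon bearing two methoxy groups.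

C6-C1 forms, and it is the one new bond in the drawing. C6-N2 drops to a single bond, and the bond from N2 to one of its oxygens rises to a double bond. C1-O7 drops to a single bond, and O7 carries a formal negative charge in the product.

Open points. Which partner hands electrons to the other? How long is C6-C1 at the saddle point? How far have C6-N2 and C1-O7 moved by then?

Start with direction. The gap from the HOMO of partner A to the LUMO of partner B at B3LYP-D3(BJ)/ma-def2-SVP (with p functions on hydrogen), 4.0 eV, is smaller than the gap from the HOMO of partner B to the LUMO of partner A at B3LYP-D3(BJ)/ma-def2-SVP (with p functions on hydrogen), 7.0 eV.

On to the saddle point. The optimised structure has C6-C1 at 1.95 Å at the transition state, against C6-C1 at 1.64 Å at the product end of the path.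

Charges are IAO charges and bond orders are Wiberg bond orders in the IAO basis, at B3LYP-D3(BJ)/ma-def2-SVP (with p functions on hydrogen).

The new bond stands at a bond order of 0.53 for C6-C1 at the transition state, and C6-C1 has covered 63% of the way to its product bond order.

And the two drawn double bonds? The calculation has a bond order of 1.04 for C6-N2 and a bond order of 1.43 for C1-O7.

Back to the electrons, atom by atom. The reacting carbon of partner A shows -0.05 e on C6 at the reactant end of the path and 0.00 e on C6 at the transition state. The aldehyde end shows 0.26 e on C1 at the reactant end of the path and 0.16 e on C1 at the transition state.

Where does this put the saddle point between the two ends? The saddle point is late.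

Now the cost. Unless something else is named, an energy here is a free energy (harmonic, 1 atm) at ωB97M-V/def2-TZVP on geometries from B3LYP-D3(BJ)/ma-def2-SVP (with p functions on hydrogen) in a conductor-like polarizable continuum model of dimethyl sulfoxide and a barrier is counted from the separated molecules; the geometries were optimised in that medium too.

The climb to the saddle point comes out as a 16.0 kcal/mol barrier in free energy (harmonic, 1 atm) above the separated molecules at ωB97M-V/def2-TZVP//B3LYP-D3(BJ)/ma-def2-SVP (with p functions on hydrogen) in a conductor-like polarizable continuum model of dimethyl sulfoxide.

The remaining question is where the step ends, and the calculation puts it at a reaction energy of 11.6 kcal/mol in free energy (harmonic, 1 atm) between the separate, relaxed molecules of the two sides at ωB97M-V/def2-TZVP//B3LYP-D3(BJ)/ma-def2-SVP (with p functions on hydrogen) in a conductor-like polarizable continuum model of dimethyl sulfoxide.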